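Notes on the bonds to make and break, starting from the step as drawn: `Clc1ccc([C@H:1]2[CH:3]=[CH:10][CH2:5][CH:6]=[CH:4]2)cc1>>Clc1ccc(-[c:1]2[cH:3][cH:10][cH:5][cH:6][cH:4]2)cc1.[H][H]`. The step drawn here, read from left to right, is a loss of dihydrogen from a cyclohexa-1,4-diene to an arene. H1-H5 is the one new bond; H1-C1 and C5-H5 are the two that break. The reactant `Clc1ccc([CH:1]2[CH:3]=[CH:10][CH2:5][CH:6]=[CH:4]2)cc1` has a six-membered carbon ring, and the reacting carbons C1 and C5 stand opposite each other in it, with C3 and C10 on one side and C4 and C6 on the other. C1 carries H1 and a para-chlorophenyl ring, joined through a single bond. C5 carries H5 and one further hydrogen. The drawn double bonds of the ring are C3-C10 and C6-C4, and each of C1 and C5 is bonded to one end of each. The products are `Clc1ccc(-[c:1]2[cH:3][cH:10][cH:5][cH:6][cH:4]2)cc1` and dihydrogen, `[H][H]`, which holds H1 and H5. In the first of these, all six carbons of the former diene ring are drawn as arene carbons: C1 bears the chlorophenyl ring, and C3, C4, C5, C6 and C10 each bear one hydrogen. All barriers rest on electronic energies from B3LYP-D3(BJ)/def2-SVP; every structure stays as optimised in the gas phase; a solvent model changes the energy alone; a barrier is counted from the reactant at its lowest located minimum. The barrier of this step is 45.2 kcal/mol in the gas phase, 45.0 kcal/mol in a conductor-like polarizable continuum model of toluene: the change of medium shifts the barrier by -0.2 kcal/mol. In the class as counted, 117 steps, a median shift of -0.2 kcal/mol is found, and a span of -0.3 kcal/mol to -0.1 kcal/mol for eight of ten; this step, itself counted, lies within that span. For a further step that belongs to this class, the barrier in the gas phase less 0.2 kcal/mol serves as the estimate of the one in the conductor-like model of toluene; the margin on that is 0.1 kcal/mol (so far does the span reach from its median); the margin speaks of the shift alone and leaves open whether the continuum model is right. For the step at hand, 45.2 kcal/mol less 0.2 kcal/mol gives 45.0 kcal/mol, the very value computed in the conductor-like model of toluene, to the tenth; the barrier in the gas phase, left as it is, lies 0.2 kcal/mol from the value computed in the conductor-like model of toluene.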